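`Br/[CH:1]=[CH:8]/[CH:7]=[CH2:4].COC(=O)[CH:9]=[CH2:2]>>COC(=O)[C@H:9]1[CH2:4][CH:7]=[CH:8][C@@H:1](Br)[CH2:2]1`

`Br/[CH:1]=[CH:8]/[CH:7]=[CH2:4].CNC(=O)[CH:9]=[CH2:2]>>CNC(=O)[C@@H:9]1[CH2:4][CH:7]=[CH:8][C@H:1](Br)[CH2:2]1`

Each of the two reactions drawn here, read from left to right, is a Diels-Alder reaction.

One group is swapped between the two drawings: C9 carries an ester in the methoxycarbonyl member and an amide in the methylcarbamoyl member. In each, the carbonyl carbon of that group is attached directly to C9, and behind the carbonyl stands a methoxy oxygen in the one and a methylamino nitrogen in the other. C9 is itself a reacting atom, one that gains a bond. The rest of the drawing is shared, except that the two products are drawn with opposite handedness; the hand is arbitrary, since each reaction gives both mirror images of its product. The diene is the same bromobutadiene in both, a four-carbon chain running C4, C7, C8, C1, with the bromine on C1. The partner has a terminal double bond, C9-C2, with C2 as its methylene end. Two new bonds form, C4-C9 and C1-C2. C4-C7 drops to a single bond, C8-C1 drops to a single bond, and C9-C2 drops to a single bond, while C7-C8 rises to a double bond. Each product is a six-membered carbocycle with ring atoms running C9, C4, C7, C8, C1, C2. The bromine stays on C1, the ester or amide stays on C9, and the methylene C2 links those two carbons. Both C1 and C9 are drawn as stereocentres.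

One set of geometries, from the gas phase, serves both media; two barriers that lie 1.0 kcal/mol or less apart count as too close to call; electronic energy and the level B3LYP-D3(BJ)/def2-SVP apply to every barrier here; for either member a barrier is the height above the separated molecules.

The methoxycarbonyl member's barrier stands at 10.7 kcal/mol and the methylcarbamoyl member's at 11.5 kcal/mol in the gas phase; at 0.8 kcal/mol apart the two are too close to call.

The methoxycarbonyl member comes to a barrier of 10.8 kcal/mol in a conductor-like polarizable continuum model of toluene, the methylcarbamoyl member to one of 11.9 kcal/mol; between the two lies a gap of 1.1 kcal/mol, the methoxycarbonyl member being the lower.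

Set against the gas phase, the conductor-like model of toluene moves the methoxycarbonyl member's barrier by +0.1 kcal/mol and the methylcarbamoyl member's by +0.4 kcal/mol: the gap (the methylcarbamoyl member's barrier less the methoxycarbonyl member's) goes from +0.8 kcal/mol to +1.1 kcal/mol and so moves by 0.3 kcal/mol.

Among 3,493 counted pairs that 3,736 reactions of the class form, a barrier's move has a median size of 0.4 kcal/mol, a gap's move one of 0.2 kcal/mol, and eight of ten gaps move by no more than 0.5 kcal/mol; the order that is called in the gas phase, in 2,041 pairs, stands in the conductor-like model of toluene in 1,891, is turned round in none and is too close to call in 150; this pair is among those counted.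

If a further pair of this class is in question, what the gap is in the gas phase serves as the estimate in the conductor-like model of toluene, and eight of ten stay within 0.5 kcal/mol of that; the barriers themselves move at least twice as far: 0.4 kcal/mol in the median against 0.2 kcal/mol; what is counted is what the change of medium does to a pair's gap, not the error of the continuum model.

Worked on this pair: a move of 0.3 kcal/mol, within the allowance of 0.5 kcal/mol; too close to call in the gas phase, the pair's order is called in the conductor-like model of toluene: the methoxycarbonyl member has the lower barrier.

How often such an estimate holds was counted on some computed cases of the class; for further cases it may hold less often.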